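Which bonds change in `CC[C@H:6]1[CH2:7][CH:1]=[N:9]1>>CC/[CH:6]=[N:9]\[CH:1]=[CH2:7]`, and how high is the barrier?

The bond that has to be broken is C7-C6, and the three remaining changes are changes of bond order between atoms already joined: C7-C1, N9-C6 and C1-N9. The step drawn here, read from left to right, is a four-electron ring opening of a 1-azetine.

Look at the reactant as drawn. It is a four-membered ring of C6, C7, C1 and N9, with N9 as the one nitrogen of the ring. N9 is joined to C1 by a double bond and to C6 by a single bond, and it carries no hydrogen. C1 carries one hydrogen. C7 is a methylene group that links C1 to C6. C6 carries one hydrogen and an ethyl group, and it is a stereocentre, drawn with a defined configuration. The ethyl group stands outside the reacting atoms: its two carbons bear no labels, and they are the same on both sides of the arrow.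

Now read the right-hand side. C7-C6 breaks, so the ring opens and the product is a chain. C7-C1 rises to a double bond, which makes C7 a terminal methylene group and leaves C1 with its one hydrogen. N9-C6 rises to a double bond, while C1-N9 drops to a single bond. C6 now bears its hydrogen and the ethyl group at one end of that new double bond, and the stereocentre is gone. As drawn, the ethyl group and C1 stand on the same side of N9-C6.

Both barriers are electronic energies in the gas phase, counted from the reactant at its lowest located minimum, on geometries from B3LYP-D3(BJ)/def2-SVP. +3.2 kcal/mol: by so much this step's barrier moves from B3LYP-D3(BJ)/def2-SVP, 37.0 kcal/mol, to ωB97M-V/def2-TZVP, 40.2 kcal/mol. Among the 328 steps of its class computed alike the median move is +3.7 kcal/mol; between +2.7 kcal/mol and +5.3 kcal/mol lie eight of ten: this step lies inside that span. Add the class's median to a barrier at B3LYP-D3(BJ)/def2-SVP: in eight of ten or more of these steps the sum lay within 1.6 kcal/mol of the barrier at ωB97M-V/def2-TZVP; on a next step of the class allow for as much. Tried on this step: 40.7 kcal/mol expected, 40.2 kcal/mol found at ωB97M-V/def2-TZVP: off by 0.5 kcal/mol, inside the allowance.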